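The step is drawn as `Br[C:2]([CH:5]=[CH2:4])=[CH2:7].CCC(=O)/[CH:8]=[CH:1]/C>>CCC(=O)[C@H:8]1[CH2:7][C:2](Br)=[CH:5][CH2:4][C@@H:1]1C`. On the first molecule a bromine atom sits on C2, directly beside the methylene end C7, while the other methylene end, C4, is joined to C5, which carries hydrogen alone. On the second molecule a propanoyl group sits on C8, so C8 is bonded to a carbonyl carbon, and a methyl group sits on C1. As drawn, from left to right, this step is a Diels-Alder reaction. Partner A is `[CH2:4]=[CH:5][C:2](=[CH2:7])Br`, which bears C2, C4, C5 and C7, and partner B is `C/[CH:1]=[CH:8]/C(=O)CC`, which bears C1 and C8.

Two bonds form, C4-C1 and C7-C8, and they close a six-membered ring that keeps the bromine on C2. C5-C2 rises to a double bond, while C4-C5, C2-C7 and C1-C8 each drop to a single bond. What happens to these bonds along the path, and how long are the new ones at the saddle point? Which partner gives up electrons, and how high is the climb?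

Along the path the bonds change in one stage. The optimised saddle point has lengths of 2.12 Å for C4-C1 and 2.41 Å for C7-C8 at the transition state. For the electronic description of this structure, bond orders are Wiberg bond orders in the IAO basis and charges are IAO charges. How far has each forming bond come? C4-C1 has made 43% of its change in bond order at the transition state, and C7-C8 has made 29% of its change in bond order. On average the two forming bonds stand at 36% of their change in bond order, with a synchronicity of 0.80 at the transition state. For the three drawn double bonds the calculation finds C4-C5 with a bond order of 1.47 at the transition state, C2-C7 with a bond order of 1.53 and C1-C8 with a bond order of 1.43. The drawn single bond of partner A appears as C5-C2 with a bond order of 1.35. Where does this point lie between reactants and product? The saddle point is early.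

Does one direction of electron flow have the narrower orbital gap? The gap from the HOMO of partner A to the LUMO of partner B at B3LYP-D3(BJ)/def2-SVP, 5.4 eV, and the gap from the HOMO of partner B to the LUMO of partner A at B3LYP-D3(BJ)/def2-SVP, 5.4 eV, are about the same. The charges settle the direction: partner A has given up 0.05 e of charge at the transition state, and partner B has taken up 0.05 e of charge at the transition state.

Now the energies: the level is B3LYP-D3(BJ)/def2-SVP in the gas phase, the energies are given in electronic energy and a barrier is counted from the separated molecules, unless something else is named. How high is the barrier, and what does bending each partner into shape cost? In the calculation, the 20.2 kcal/mol of electronic energy to distort partner A, the 11.6 kcal/mol of electronic energy to distort partner B and the electronic interaction energy of -20.6 kcal/mol between them add up to the barrier of 11.2 kcal/mol in electronic energy above the separated molecules at B3LYP-D3(BJ)/def2-SVP in the gas phase. How does the height depend on the functional? With the saddle point and the minima on both sides kept as optimised at B3LYP-D3(BJ)/def2-SVP, the barrier in electronic energy above the separated molecules in the gas phase comes to 11.2 kcal/mol at B3LYP-D3(BJ)/def2-SVP, 23.7 kcal/mol at B3LYP/6-31G(d), 17.2 kcal/mol at M06-2X/def2-TZVP and 17.9 kcal/mol at ωB97M-V/def2-TZVP. Where does the step end? Its balance is a reaction energy of -44.2 kcal/mol in electronic energy between the separate, relaxed molecules of the two sides at B3LYP-D3(BJ)/def2-SVP in the gas phase.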